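Which groups sit at the reacting atoms in `C[CH:2]=[CH2:9].O[CH:7]1O[CH:4]1[OH:3]>>C[CH2:2][CH2:9][CH:7](O)O[CH:4]=[O:3]`? In the alkene, propene, a methyl group stands on C2, and C9 is the methylene end of the double bond. The other molecule is a three-membered ring of two carbons and one oxygen, and each ring carbon bears one hydroxyl group and one hydrogen. The hydroxyl group on C4 holds H3 through O3. The hydroxyl group on C7 carries no label, and it stays on C7 as drawn.

Steps of two public data sets, computed anew, with the same pattern of forming, breaking and order-changing bonds between the same elements make up its class.

Which bonds change, and between which atoms? Two bonds form and two break. H3-C2 forms, and C7-C9 forms. O3-H3 breaks, and C7-C4 breaks, which opens the ring between its two carbons. C4-O3 rises to a double bond, and C2-C9 drops to a single bond. The ring oxygen stays bonded to both C7 and C4 on each side of the reaction as drawn.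

How are these atoms linked at the saddle point? There the reacting atoms form a ring of six atoms, running from H3 to C2, C9, C7, C4 and O3, and back to H3.

What is new in the product? In `C[CH2:2][CH2:9][CH:7](O)O[CH:4]=[O:3]`, C2 is a methylene group that bears the former H3 and stands between the methyl group and C9. C7 now bears a straight propyl chain through C9, and it keeps its hydroxyl group and its hydrogen. C4 is a formyl carbon with O3 as its carbonyl oxygen. The oxygen that was in the ring now links C7 to C4 as the single-bonded oxygen of a formate ester.

Both barriers are electronic energies in the gas phase, counted from the separated molecules, on geometries from B3LYP-D3(BJ)/def2-SVP.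

48.0 kcal/mol at M06-2X/def2-TZVP, 48.3 kcal/mol at ωB97M-V/def2-TZVP: this step's barrier moves by +0.3 kcal/mol between the two.

Eight of ten of the 68 steps of its class computed alike show a move between -1.1 kcal/mol and +1.4 kcal/mol, with a median of -0.3 kcal/mol: this step lies inside that span.

Between M06-2X/def2-TZVP and ωB97M-V/def2-TZVP the class's median move is small, -0.3 kcal/mol: on a next step of this class computed alike it is the allowance that counts: 1.7 kcal/mol around the barrier at M06-2X/def2-TZVP with the median added, as in eight of ten or more of these steps.

For this step too the sum came within the allowance: 47.7 kcal/mol, 0.6 kcal/mol from its barrier at ωB97M-V/def2-TZVP; without the median added the miss is 0.3 kcal/mol; this step is itself among the 68 steps counted.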